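Which bonds have to be made and broken in `CC(=O)[C:3]1=[C:9](Cl)[C@H:4]2CC[C@@H:1]1[C:2]2=[O:6]>>CC(=O)[C:3]1=[CH:1]CC[CH:4]=[C:9]1Cl.[C-:2]#[O+:6]`, and what is each molecule on the two sides as drawn?

C4-C2 and C1-C2 are the two bonds to break, and the bonds to be made are the double bonds C4-C9 and C3-C1, between atoms joined by single bonds in the reactant. The step drawn here, read from left to right, is a cheletropic loss of carbon monoxide from a cyclic ketone to a diene.

The reactant `CC(=O)[C:3]1=[C:9](Cl)[C@H:4]2CC[C@@H:1]1[C:2]2=[O:6]` is a bicyclic ketone: a six-membered carbocycle spanned by a one-carbon bridge, the carbonyl group. C2 is that bridge carbon, double-bonded to O6 and joined to the ring carbons C1 and C4, each of which carries one hydrogen. C1 is bonded to C3, which bears the acetyl group, and C4 is bonded to C9, which bears chlorine. Two methylene groups link C1 to C4 on the far side of the ring. C1 and C4 are drawn as stereocentres in the reactant and as doubly bonded ring carbons in the diene.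

Two molecules stand on the product side. One, `CC(=O)[C:3]1=[CH:1]CC[CH:4]=[C:9]1Cl`, is a six-membered ring with no bridge, in which C9-C3 drops to a single bond. The other, `[C-:2]#[O+:6]`, is carbon monoxide, made of C2 and O6, drawn with a triple bond, a formal negative charge on C2 and a formal positive charge on O6.

By reaction energy is meant the difference between the separate, relaxed molecules of the two sides; the comparison is of electronic energies in the gas phase; one set of geometries, optimised at B3LYP-D3(BJ)/def2-SVP, serves both levels. At M06-2X/def2-TZVP this step's reaction energy is 8.4 kcal/mol; at ωB97M-V/def2-TZVP it is 10.4 kcal/mol; the shift is +2.0 kcal/mol. Within the class, over 454 counted steps, the median shift is +1.8 kcal/mol, with eight of ten between +1.0 kcal/mol and +2.6 kcal/mol; this step is among those counted and lies inside that span. On a further step of the class, the class's rule gives that step's reaction energy at ωB97M-V/def2-TZVP as the one at M06-2X/def2-TZVP plus 1.8 kcal/mol; 0.8 kcal/mol is the margin, that span's farthest reach from its median; such a margin covers the move from one level to the other and says nothing of the error left at the second. Applied to this step, the rule turns 8.4 kcal/mol into 10.2 kcal/mol (plus 1.8 kcal/mol), against 10.4 kcal/mol at ωB97M-V/def2-TZVP, 0.2 kcal/mol away, inside the margin.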